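I start with the step as drawn: `CN(C)C(=O)[C:1]1=[C:4](C(F)(F)F)[CH2:2][N:5]=[N:8][CH2:6]1>>CN(C)C(=O)[C:1]([C:4](C(F)(F)F)=[CH2:2])=[CH2:6].[N:5]#[N:8]`. The forecaster thought at once of a ring that would expel its two nitrogens and leave a diene behind. As drawn, from left to right, this step is a retro-Diels-Alder loss of dinitrogen from a 3,6-dihydropyridazine to a diene.

I read the structures before anything else. The ring has six members. It runs C1, C4, C2, N5, N8, C6 and back to C1. C1 carries the dimethylamide group. C4 carries the trifluoromethyl group. C2 and C6 are the two methylene ends. C2-N5 breaks. C6-N8 breaks. C2-C4 rises to a double bond, and so does C1-C6. C4-C1 drops to a single bond. The two nitrogens leave as dinitrogen, joined by a triple bond. That much I can commit to from the drawing alone.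

Now the forecast. The forecaster reasoned that the driving force should be enormous, because dinitrogen would leave and a conjugated diene would form. It reasoned that a step this exothermic should reach an early transition state. Both carbon-nitrogen bonds would then be stretched only moderately at that point. It judged that dinitrogen loss from this ring should cost less than alkene loss from a comparable ring.

I turn to the calculation. Before any energy I fix the convention: barriers are counted from the reactant at its lowest located minimum; unless something else is named they are given in electronic energy, in the gas phase, at M06-2X/def2-TZVP//B3LYP-D3(BJ)/def2-SVP. For the whole step I take a reaction energy in electronic energy between the separate, relaxed molecules of the two sides at M06-2X/def2-TZVP//B3LYP-D3(BJ)/def2-SVP in the gas phase that comes to -35.4 kcal/mol. How high is the climb? The calculation gives a 12.7 kcal/mol barrier in electronic energy above the reactant at its lowest located minimum at M06-2X/def2-TZVP//B3LYP-D3(BJ)/def2-SVP in the gas phase. The blind forecast of 28.0 kcal/mol for the barrier in electronic energy above the reactant at its lowest located minimum at M06-2X/def2-TZVP//B3LYP-D3(BJ)/def2-SVP in the gas phase came out 15.3 kcal/mol too high.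

Next, the two breaking bonds. How long are they in the ring I began with? The optimised reactant has C2-N5 at 1.50 Å at the reactant end of the path and C6-N8 at 1.50 Å. I go to the saddle point and take one bond at a time. There I find C2-N5 at 1.83 Å at the transition state. The forecast of 2.08 Å for C2-N5 came out 0.25 Å too long. The partner bond comes next, with C6-N8 at 1.85 Å. The forecast of 2.14 Å for C6-N8 came out 0.29 Å too long.

Lengths are one measure, and I want a second. For what comes now, charges are IAO charges and bond orders are Wiberg bond orders in the IAO basis, at B3LYP-D3(BJ)/def2-SVP. What about the atoms at the ends of the breaking bonds? On the methylene end C2 I note a charge of -0.19 e on C2 at the reactant end of the path and a charge of -0.21 e on C2 at the transition state. On the other methylene end I note a charge of -0.18 e on C6 at the reactant end of the path and a charge of -0.21 e on C6 at the transition state.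

Now the bonds themselves, at the saddle point. The breaking pair shows a C2-N5 bond order of 0.58 and a C6-N8 bond order of 0.57. The carbon framework shows a C2-C4 bond order of 1.28, a C1-C6 bond order of 1.28 and a C4-C1 bond order of 1.48. The departing nitrogens have an N8-N5 bond order of 2.37. How does the path run? The path has a single stage, and along the path C6-N8 and C2-N5 change together. One question remains: how far have the breaking bonds come? The two breaking bonds have made 40% of their change in bond order on average at the transition state. The blind forecast that the transition state would be early does not hold: this is a central transition state.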